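`C[SiH:3](C)[C:2](c1ccncc1)=[O:4]>>C[SiH:3](C)[O:4][C:2]c1ccncc1`

`CC[C:2](=[O:4])[SiH:3](C)C>>CC[C:2][O:4][SiH:3](C)C`

One class holds both reactions shown: taken from left to right as drawn, either one is a 1,2-shift of silicon from carbon to oxygen in an acylsilane.

The single change between the two structures is the group on C2: a 4-pyridyl ring in the 4-pyridyl member, an ethyl group in the ethyl member. On the left-hand side of each reaction stands an acylsilane, in which C2 carries a double bond to O4, a single bond to Si3 and a single bond to the varied group. On the right-hand side stands an isomer with the chain C2-O4-Si3 as its drawn connection, and C2 there carries two bonds: one to O4 and one to the varied group. This right-hand structure is a carbene at C2, with the silicon now on oxygen. The right-hand side has one new bond, Si3-O4. The bond Si3-C2 is lost. C2-O4 drops to a single bond. The varied group stands directly on C2, an atom whose bonds change, on both sides of both reactions. In the 4-pyridyl member it is attached through a ring carbon, and in the ethyl member through its methylene carbon. On the left-hand side that attachment point is two bonds from Si3 and two from O4; on the right-hand side it is two bonds from O4 and three from Si3.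

A difference of 1.0 kcal/mol or less is too close to call; above that, the lower reaction energy is the more negative or less positive one; both reaction energies are defined alike: the difference between the reactant and the product, each at its lowest located minimum, with the left-hand side subtracted; the level B3LYP-D3(BJ)/def2-SVP and the gas phase are common to the four reaction energies; structures are not part of the comparison: reactants and products are those of B3LYP-D3(BJ)/def2-SVP, and so are the harmonic frequencies; the conditions behind a free energy are an ideal gas at 1 atm for each molecule, and 298.15 K.

In electronic energy, 31.2 kcal/mol is computed as the reaction energy of the 4-pyridyl member, 32.7 kcal/mol as that of the ethyl member: the 4-pyridyl member is lower in reaction energy by 1.5 kcal/mol.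

The 4-pyridyl member has a reaction energy of 30.2 kcal/mol in free energy, the ethyl member one of 31.7 kcal/mol: a difference of 1.5 kcal/mol, and the 4-pyridyl member lies lower.

On paper, the ethyl member's reaction forwards and the 4-pyridyl member's backwards add up to an exchange, whose energy is the ethyl member's reaction energy less the 4-pyridyl member's.

The step from electronic energy to free energy changes the reaction energy of the 4-pyridyl member by -1.0 kcal/mol and that of the ethyl member by -1.0 kcal/mol: the difference stays at +1.5 kcal/mol, the same to the tenth.

For this class the count runs over 98 pairs, which draw on 80 reactions: 0.4 kcal/mol is the median size of a difference's change, 0.8 kcal/mol that of a reaction energy's shift; in eight pairs out of ten the change is 0.6 kcal/mol or less; of 47 pairs with a lower member in electronic energy, that member is still the lower in free energy in 41, the other one in none, and the call is too close in 6; this pair is one of the pairs counted for the class.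

If a pair is a new one of this class, take the difference in free energy to be its value in electronic energy: within 0.6 kcal/mol of that value eight times out of ten; in 41 of the 47 ranked pairs the lower member stays the same; for a single reaction energy the median shift is 0.8 kcal/mol: at least twice a difference's 0.4 kcal/mol; the counts compare one setting with the other and give no verdict on the harmonic treatment.

The rule holds exactly here: the difference is the same to the tenth at both settings; the 4-pyridyl member stays the lower member, in electronic energy and in free energy.

How often such an estimate holds was counted on some computed cases of the class; for further cases it may hold less often.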